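`COc1ccc([C:2]#[C:7][CH2:1][O:5][S:6]C)cc1`

Notes on the ring: at the transition state the reacting atoms form a ring of five atoms, and going round it means C2, C7, C1, O5, S6 and back to C2. C2, C7 and C1 are the three carbons of the chain; O5 and S6 are the two heteroatoms. The methoxyphenyl ring sits on C2 and the methyl group on S6; neither belongs to the ring of five.

The step as drawn: `COc1ccc([C:2]#[C:7][CH2:1][O:5][S:6]C)cc1>>COc1ccc([C:2](=[C:7]=[CH2:1])[S@:6](C)=[O:5])cc1`. As drawn, from left to right, this step is a [2,3]-sigmatropic rearrangement of a propargylic sulfenate to an allenyl sulfoxide.

Reading the two sides atom by atom. On the left, C2 and C7 share a triple bond, C7 carries the methylene carbon C1, C1 is bonded to O5, and O5 is bonded to S6. On the right, S6 is bonded to C2 and to O5, and C2, C7 and C1 make the allene unit with its two double bonds. So the drawing asks for two changes in the skeleton: C2-S6 forms and C1-O5 breaks. As drawn, C7-C1 rises to a double bond, O5-S6 rises to a double bond, and C2-C7 goes from triple to double. O5 stays on S6 on both sides, and C1 keeps its two hydrogens. The sulfur therefore ends up on the carbon that carries the methoxyphenyl ring, at the other end of the chain from C1. S6 in the product is drawn with a defined configuration.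

Two conventions for what comes next. By bond order is meant the Wiberg bond order in the IAO basis, by charge the IAO charge. Unless something else is named, an energy here is an electronic energy at B3LYP-D3(BJ)/def2-SVP in the gas phase, and a barrier is counted from the minimum at the reactant end of the path.

Look at the two bonds on the ring, C2-S6 and C1-O5: 2% into the stretch of the path in which the bonds change, the electronic energy at B3LYP-D3(BJ)/def2-SVP in the gas phase stands at 9.9 kcal/mol above the minimum at the reactant end of the path; C2-S6 is 2.86 Å long (bond order 0.04), C1-O5 is 1.47 Å long (0.89). The path has a single stage.

Where does the transition state lie? The transition state comes at 46% of the stretch of the path in which the bonds change. What do C2-S6 and C1-O5 look like there? 46% into the stretch of the path in which the bonds change, the electronic energy at B3LYP-D3(BJ)/def2-SVP in the gas phase stands at 22.2 kcal/mol above the minimum at the reactant end of the path; C2-S6 is 2.33 Å long (bond order 0.38), C1-O5 is 1.94 Å long (0.44).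

How high is that saddle point? The climb comes out as a barrier of 22.2 kcal/mol in electronic energy above the minimum at the reactant end of the path at B3LYP-D3(BJ)/def2-SVP in the gas phase. Beside it stands a barrier of 23.3 kcal/mol in electronic energy above the minimum at the reactant end of the path at ωB97M-V/def2-TZVP//B3LYP-D3(BJ)/def2-SVP in the gas phase.

How far have the forming and breaking bonds come at that point? The two forming and breaking bonds have made 51% of their change in bond order at the transition state, on average: by that measure (under 40% early, over 60% late) it is central; where it lies on the way, in per cent of the stretch, is another measure.

Then back to C2-S6 and C1-O5: 76% into the stretch of the path in which the bonds change, the electronic energy at B3LYP-D3(BJ)/def2-SVP in the gas phase stands at 15.8 kcal/mol above the minimum at the reactant end of the path; C2-S6 is 2.02 Å long (bond order 0.65), C1-O5 is 2.47 Å long (0.11). The point at 76% of that stretch is not the path's end: its energy stands 7.7 kcal/mol above the minimum at the product end of the path. The step has a reaction energy in electronic energy between the minima at the two ends of the path at B3LYP-D3(BJ)/def2-SVP in the gas phase that comes to 8.1 kcal/mol. Oxidised sulfur needs a larger basis than def2-SVP. This step's reaction energy is better taken from ωB97M-V/def2-TZVP, which on the same geometries gives -1.2 kcal/mol. By experiment this kind of rearrangement runs downhill, even where a calculation makes it uphill: in solution, propargylic sulfenates as a rule turn wholly into the allenyl sulfoxides.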